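What can be read off the drawing alone? The reactant is `CC(=O)C(O)CC(C)C`, with labels `C[CH:1](C)CC(O)[C:8](=O)[CH3:9]`. C1 is a tertiary carbon: it bears two methyl groups, a methylene link and the hydrogen H1. C8 is a carbonyl carbon. On one side it holds the methyl carbon C9, on the other a carbon that bears a hydroxyl group, and that carbon is joined through the methylene link to C1. The products are `CC1(C)CC(O)C1=O` and methane.

Which bonds have to change? There are four. C1-H1 breaks and C9-C8 breaks. C9-H1 forms and C1-C8 forms. The new bond C1-C8 closes a ring of four carbons that contains the carbonyl group, and the methyl group leaves with H1. The reacting atoms C1, H1, C9 and C8 themselves make up a ring of four atoms at the transition state.

What would one expect without any number? The forecaster reasoned that nothing assists this exchange and that strong bonds would have to be given up before the new ones could pay back, so the barrier should be very large. The forecaster thought that the hydrogen would move first: C1-H1 should loosen while C9-H1 would still be long, because C9 could come within reach of H1 only once its own bond to C8 had begun to stretch. The forecaster argued that the ring product should cost energy, so the transition state was expected to lie late. The forecaster concluded that the hydrogen transfer would run ahead of the change in the carbon skeleton, so the path should show two consecutive stages.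

Each of these claims needs a number, and the numbers need their conventions. For the energies, the level is B3LYP-D3(BJ)/def2-SVP in the gas phase and the energies are given in electronic energy, unless something else is named; a barrier is counted from the minimum at the reactant end of the path. For the bonds, the bond orders are of Wiberg's kind, in the IAO basis and the charges are IAO charges.

Where do the four reacting atoms stand on the way up? The thing to look at is the distance from H1 to each of its two carbon partners, beside the two bonds at C8: 26% into the stretch of the path in which the bonds change, the electronic energy at B3LYP-D3(BJ)/def2-SVP in the gas phase stands at 56.8 kcal/mol above the minimum at the reactant end of the path; C9-H1 is 2.04 Å long (bond order 0.01), C1-C8 is 2.15 Å long (0.11), C1-H1 is 1.10 Å long (0.71), C9-C8 is 1.80 Å long (0.82).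

Where on this stretch does the top lie? According to the calculation, the transition state comes at 49% of the stretch of the path in which the bonds change. On the position of the top: the blind forecast that the transition state would be late does not hold: judged by how far the bond changes have come, the transition state is central.

How high is it? The calculation gives a barrier of 95.9 kcal/mol in electronic energy above the minimum at the reactant end of the path at B3LYP-D3(BJ)/def2-SVP in the gas phase. A second functional on the same geometry gives a barrier of 98.1 kcal/mol in electronic energy above the minimum at the reactant end of the path at ωB97M-V/def2-TZVP//B3LYP-D3(BJ)/def2-SVP in the gas phase. On the height: the blind forecast of 90.0 kcal/mol for the barrier in electronic energy above the minimum at the reactant end of the path at B3LYP-D3(BJ)/def2-SVP in the gas phase came out 5.9 kcal/mol too low.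

What remains to be checked beyond the top? Look again at H1 and its two partners, and at what C8 holds on either side: 77% into the stretch of the path in which the bonds change, the electronic energy at B3LYP-D3(BJ)/def2-SVP in the gas phase stands at 65.6 kcal/mol above the minimum at the reactant end of the path; C9-H1 is 1.07 Å long (bond order 0.83), C1-C8 is 1.83 Å long (0.73), C1-H1 is 2.01 Å long (0.01), C9-C8 is 2.24 Å long (0.10).

Do the bonds change one by one? For the bond that H1 leaves, C1-H1 reaches half of its change at 40% of the stretch of the path in which the bonds change. For the bond that H1 makes, C9-H1 reaches half of its change at 55% of that stretch. On the sequence of these two: the blind forecast that C1-H1 would change before C9-H1 along the path has the numbers leaning its way: they put C1-H1 ahead, though not by enough on every measure for a firm call. On the shape of the path: the forecast that the path would run in two stages does not hold: the path has a single stage.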